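`CC[C:9](C(=O)OC)=[N+:1]=[N-:5].N#C[C:4]#[C:8]C#N`

An ethyl group and a methyl ester group sit on C9, the carbon that carries the diazo unit, and one cyano group sits on each of the alkyne carbons, C4 and C8: `CC[C:9](C(=O)OC)=[N+:1]=[N-:5].N#C[C:4]#[C:8]C#N>>CC[C@@:9]1(C(=O)OC)[N:1]=[N:5][C:8](C#N)=[C:4]1C#N`.

As drawn, from left to right, this step is a 1,3-dipolar cycloaddition of a diazo compound to an alkyne.

What is each molecule? The first is a diazo compound with its ester carbonyl carbon attached directly to the diazo carbon. C9 is doubly bonded to N1, which carries a formal positive charge, and N1 is doubly bonded to the terminal atom N5, which carries a formal negative charge. C9 bears no hydrogen. The second molecule is an alkyne with a cyano group at each end. C4 is triply bonded to C8, and the two carbons carry the same group.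

Which bonds form? Two bonds form, both between the two molecules. C9-C4 is a new bond from the diazo carbon to one alkyne carbon, and N5-C8 is a new bond from the terminal nitrogen to the other alkyne carbon.

Which existing bonds change as drawn? C9-N1 drops to a single bond. C4-C8, a triple bond in the alkyne, is a double bond in the product. No bond breaks, and no bond of the ethyl, ester or cyano groups changes.

What is new in the product? A ring of five atoms closes, and it holds both nitrogens. The formal charges are gone. C9 now bears four different substituents, the ethyl group, the ester group, N1 and C4, and it is drawn as a stereocentre of one configuration.

Both barriers count from the separated molecules, at B3LYP-D3(BJ)/def2-SVP in the gas phase, with geometries and harmonic frequencies of that level; in this class two molecules meet at the saddle point.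

Vibrations keep half a quantum each even at absolute zero: the zero-point energy; its change on the way to the saddle point goes into the barrier.

A correction of +0.5 kcal/mol leads from 7.9 kcal/mol in electronic energy to 8.4 kcal/mol with zero-point energy.

227 reactions of the class are counted: their median correction is +0.8 kcal/mol, and four of five run from +0.5 kcal/mol to +1.2 kcal/mol.

Adding 0.8 kcal/mol to the electronic barrier of each of these reactions gave the one with zero-point energy to within 0.4 kcal/mol in at least four cases in five: the margin to keep.

Here: 8.7 kcal/mol by the sum, 8.4 kcal/mol by the calculation: 0.3 kcal/mol apart, inside the margin.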